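`O=[C:4]1[CH2:7][C:6](c2cccc(Cl)c2)=[C:9](Cl)[CH2:5][O:1]1>>O=[C:4]=[O:1].Clc1cccc([C:6](=[CH2:7])[C:9](Cl)=[CH2:5])c1`

`CO[C:6]1=[C:9](Cl)[CH2:5][O:1][C:4](=O)[CH2:7]1>>CO[C:6]([C:9](Cl)=[CH2:5])=[CH2:7].O=[C:4]=[O:1]`

The two reactions drawn here belong to one class: read from left to right, each is a retro-hetero-Diels-Alder loss of carbon dioxide from a 3,6-dihydro-2-pyranone to a diene.

The single change between the two structures is the group on C6: the 3-chlorophenyl member carries a 3-chlorophenyl ring there, joined through a ring carbon, and the methoxy member carries a methoxy group, joined through its oxygen. All else in the two reactants is the same. Each reactant is a six-membered ring containing one ring oxygen and an ester group. Going round from the ring oxygen O1, one meets the carbonyl carbon C4, the methylene carbon C7, then C6, which is double-bonded to the chlorine-bearing carbon C9, and then the methylene carbon C5, which is bonded to O1. In both members the ring opens at two bonds: C7-C4 breaks and C5-O1 breaks. No bond forms between atoms that were apart. Of the bonds that remain, C6-C9 drops to a single bond, C7-C6 rises to a double bond, C9-C5 rises to a double bond and O1-C4 rises to a double bond. The varied group stands at neither end of a breaking bond. Its carrier C6 is the direct neighbour of C7, an end of the breaking C7-C4 bond, and lies two bonds from C5. The products are carbon dioxide, made up of C4, O1 and the carbonyl oxygen, and an open-chain diene with methylene ends at C7 and C5, the chlorine on C9 and the member's own group on C6.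

The numbers compared are electronic energies in the gas phase; two barriers that lie 1.0 kcal/mol or less apart count as too close to call; both members' barriers are counted from the reactant at its lowest located minimum; no structure is optimised anew for either level: the geometries are those of B3LYP-D3(BJ)/def2-SVP.

At B3LYP-D3(BJ)/def2-SVP the calculation gives 39.4 kcal/mol for the 3-chlorophenyl member and 32.5 kcal/mol for the methoxy member; the methoxy member's is the lower by 6.9 kcal/mol.

The 3-chlorophenyl member's barrier stands at 45.5 kcal/mol and the methoxy member's at 35.8 kcal/mol at ωB97M-V/def2-TZVP: the methoxy member has the lower one, by 9.7 kcal/mol.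

Going from B3LYP-D3(BJ)/def2-SVP to ωB97M-V/def2-TZVP, the barrier of the 3-chlorophenyl member moves by +6.1 kcal/mol, that of the methoxy member by +3.3 kcal/mol; the gap, the methoxy member's barrier less the 3-chlorophenyl member's, goes from -6.9 kcal/mol to -9.7 kcal/mol: a move of 2.8 kcal/mol.

Among 387 counted pairs that 306 reactions of the class form, a barrier's move has a median size of 5.7 kcal/mol, a gap's move one of 0.6 kcal/mol, and eight of ten gaps move by no more than 1.3 kcal/mol; the order that is called at B3LYP-D3(BJ)/def2-SVP, in 267 pairs, stands at ωB97M-V/def2-TZVP in 226, is turned round in none and is too close to call in 41; this pair is among those counted.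

When a further pair of the class is taken up, what the gap is at B3LYP-D3(BJ)/def2-SVP serves as the estimate at ωB97M-V/def2-TZVP, and 1.3 kcal/mol is what eight of ten keep within; a single barrier is another matter: its median move, 5.7 kcal/mol, is at least twice the gap's, 0.6 kcal/mol; how true either level is lies outside these numbers.

With 2.8 kcal/mol, the move of this pair's gap lies beyond the 1.3 kcal/mol that eight of ten keep; the pair's order holds: the methoxy member has the lower barrier at B3LYP-D3(BJ)/def2-SVP and at ωB97M-V/def2-TZVP.

How often such an estimate holds was counted on some computed cases of the class; for further cases it may hold less often.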